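The bonds that have to be made and broken in `CC(C)O[CH2:2][C:4](=O)[N:9]=[N+:3]=[N-:1]>>CC(C)O[CH2:2][N:9]=[C:4]=O.[N:3]#[N:1]` are three: C2-N9 forms, and C2-C4 and N9-N3 break. Two other bonds stay in place and change their order: C4-N9 rises to a double bond, and N3-N1 rises to a triple bond.

The reactant `CC(C)O[CH2:2][C:4](=O)[N:9]=[N+:3]=[N-:1]` is an acyl azide. Its chain runs from the isopropyl group through the ether oxygen to the methylene carbon C2, and on to the carbonyl carbon C4, which carries the azide through N9. The azide is a row of three nitrogens, N9, N3 and N1, drawn with a formal positive charge on N3 and a formal negative charge on N1. On the right-hand side both formal charges are gone. N3 and N1 make up `N#N`, dinitrogen, a neutral molecule that holds nothing else. What remains is the isocyanate `CC(C)O[CH2:2][N:9]=[C:4]=O`, in which C2 stands on N9 and N9 is joined to C4, which keeps its carbonyl oxygen.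

Counting neighbours makes the change plain. C4 has three neighbours on the left, namely C2, N9 and the oxygen, and two on the right, namely N9 and the oxygen. N9 has two neighbours on both sides, but they differ: C4 and N3 on the left, C2 and C4 on the right. C2 thus exchanges C4 for N9 as its partner, and it carries the ether oxygen and the isopropyl group along unchanged. Those groups take no part in the bond changes as drawn. What barrier separates these two ends?

No structure was relaxed in a solvent: each number there rests on single points at the gas-phase geometries and is set against the gas phase; energies are electronic, at B3LYP-D3(BJ)/def2-SVP, the barrier counted from the minimum at the reactant end of the path; 0.5 kcal/mol or less counts as about the same. The calculation gives this step a barrier of 34.8 kcal/mol in the gas phase. For acetonitrile, the conductor-like model lowers the barrier by 1.1 kcal/mol; SMD lowers it by 0.5 kcal/mol: the second counts as about the same as in the gas phase. For toluene, the conductor-like model lowers the barrier by 0.6 kcal/mol; SMD lowers it by 0.2 kcal/mol: the second counts as about the same as in the gas phase. In the conductor-like model the barrier comes out about the same in acetonitrile and in toluene: 0.5 kcal/mol apart. By charge is meant the IAO charge. The labelled atoms are the methylene carbon C2, the carbonyl carbon C4 and the three azide nitrogens N9, N3 and N1, and at them C2-N9 forms, C2-C4 and N9-N3 break, C4-N9 rises to a double bond and N3-N1 rises to a triple bond. The labelled atoms bear 0.36 e less charge, whatever its sign, at the transition state than at the reactant end of the path. In every 100 steps computed alike whose labelled atoms bear over 0.10 e less charge, signs aside, at the transition state, acetonitrile in the conductor-like model lowers the barrier in 31, raises it in 33 and leaves it about the same in 36: this step belongs to the 31 with the lower barrier; in SMD acetonitrile leaves this step's barrier about the same.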